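Read from the drawing `FC(F)(F)C[CH2:8][N+:5]#[C-:4]>>FC(F)(F)C[CH2:8][C:4]#[N:5]`, the reacting carbon C8 is a methylene carbon, and its neighbour in the chain, a second methylene carbon, bears a trifluoromethyl group. The step drawn here, read from left to right, is a rearrangement of an isocyanide to a nitrile. The molecule on the left is an isocyanide with a three-carbon chain, in which C8 carries N5, and N5 is triply bonded to the terminal carbon C4. As drawn, N5 bears a formal positive charge and C4 a formal negative charge. The molecule on the right is a nitrile with a four-carbon chain, in which C8 carries C4, and C4 is triply bonded to the terminal nitrogen N5, with neither atom charged. On the product side C8-C4 is the new bond, and C8-N5 is gone. The two levels differ in how the energy is computed, not in the structures: the geometries are those of B3LYP-D3(BJ)/def2-SVP; by reaction energy is meant the difference between the reactant and the product, each at its lowest located minimum; electronic energies in the gas phase are used throughout. The reaction energy of this step is -20.6 kcal/mol at B3LYP-D3(BJ)/def2-SVP, -20.9 kcal/mol at ωB97M-V/def2-TZVP: a shift of -0.3 kcal/mol. Over 192 counted steps of this class, the shift has a median of -0.5 kcal/mol, eight of ten from -0.6 kcal/mol to -0.3 kcal/mol; this step, one of those counted, lies at the upper end of that span. For a further step of this class, the estimate of the reaction energy at ωB97M-V/def2-TZVP is the value at B3LYP-D3(BJ)/def2-SVP less 0.5 kcal/mol, allowing 0.2 kcal/mol, as far as that span reaches from the median; such a margin covers the move from one level to the other and says nothing of the error left at the second. This step by the rule: -20.6 kcal/mol less 0.5 kcal/mol comes to -21.1 kcal/mol; at ωB97M-V/def2-TZVP the calculation gives -20.9 kcal/mol; the two values lie 0.2 kcal/mol apart, inside the margin.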